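`C1CC1[NH+:5](C1CC1)[BH3-:3].FC[CH:7]=[O:6]`

On the amine side, N5 carries two cyclopropyl rings, a hydrogen named H5 and the boron B3. Each of those rings has three carbons. B3 in turn carries three hydrogens, one of them named H3, and the drawing puts a formal plus on N5 and a formal minus on B3. The partner is a small aldehyde: C7 is the carbonyl carbon, double-bonded to O6, with one hydrogen of its own and a neighbouring methylene group that carries a fluorine. The step as drawn is `C1CC1[NH+:5](C1CC1)[BH3-:3].FC[CH:7]=[O:6]>>C1CC1[N:5](C1CC1)[BH2:3].FC[CH2:7][OH:6]`. The step drawn here, read from left to right, is a transfer of two hydrogens from an amine borane to a carbonyl group.

Reading across the arrow, two bonds form, H5-O6 and H3-C7, and two break, H5-N5 and B3-H3. C7-O6 drops to a single bond. H3 sits on the negatively charged boron in the drawing and H5 on the positively charged nitrogen. The aldehyde takes both hydrogens, one on carbon and one on oxygen, and becomes the alcohol `OCCF`. The amine side ends as `[BH2:3][N:5](C1CC1)C1CC1`, with two hydrogens on B3 and both rings on N5 untouched in the drawing. The carbon-fluorine bond also stays as drawn.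

For the energies along the way, the level is B3LYP-D3(BJ)/def2-SVP in the gas phase, the energies are given in electronic energy and a barrier is counted from the complex of the two partners, unless something else is named. For how far each bond has moved, the bond orders are of Wiberg's kind, in the IAO basis.

Now follow the atoms H5 and H3 along the path: at 1% of the stretch of the path in which the bonds change, the electronic energy at B3LYP-D3(BJ)/def2-SVP in the gas phase is 3.8 kcal/mol above the complex of the two partners, with H5-O6 at 1.71 Å (bond order 0.09), H3-C7 at 2.08 Å (0.07), H5-N5 at 1.03 Å (0.80), B3-H3 at 1.24 Å (0.89).

Where does the transition state lie? The transition state comes at 41% of the stretch of the path in which the bonds change. The climb to it comes out as a barrier of 7.3 kcal/mol at B3LYP-D3(BJ)/def2-SVP in the gas phase, in electronic energy, above the complex of the two partners. Beside it the calculation also gives a barrier of 11.3 kcal/mol at ωB97M-V/def2-TZVP//B3LYP-D3(BJ)/def2-SVP in the gas phase, in electronic energy, above the complex of the two partners.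

How far have the four bonds come at that point? At the transition state the four forming and breaking bonds stand, on average, at 34% of their change in bond order; under 40% counts as early and over 60% as late, so it is early; the per cent of the stretch measures something else, the place on the way. Which of the two new bonds has come further there, H3-C7 or H5-O6? At the transition state, H3-C7 is further along than H5-O6. And of the two bonds that break, which has come further? At the transition state, B3-H3 is further along than H5-N5.

Along the path the bonds change in one stage. Do the two bonds at H5, the one to O6 and the one to N5, change together or one after the other? Along the path H5-O6 and H5-N5 change together.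

Now look at H5 between O6 and N5, and at H3 between C7 and B3: at 50% of the stretch of the path in which the bonds change, the electronic energy at B3LYP-D3(BJ)/def2-SVP in the gas phase is 5.4 kcal/mol above the complex of the two partners, with H5-O6 at 1.23 Å (bond order 0.44), H3-C7 at 1.23 Å (0.61), H5-N5 at 1.27 Å (0.44), B3-H3 at 1.48 Å (0.33).

The point at 50% of that stretch is not the path's end: its energy stands 23.8 kcal/mol above the minimum at the product end of the path. For the step as a whole, the calculation finds a -18.4 kcal/mol reaction energy at B3LYP-D3(BJ)/def2-SVP in the gas phase, in electronic energy, between the minima at the two ends of the path.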